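In `CC[c:7]1o[cH:5][cH:9][cH:6]1` an ethyl group sits directly on C7, one of the two ring carbons bonded to the ring oxygen, while C5, the other such carbon, bears hydrogen. The aldehyde `Fc1cc(F)cc([CH:4]=[O:3])c1` carries a difluorinated aryl ring on C4, and O3 is doubly bonded to C4. The two molecules combine as `CC[c:7]1o[cH:5][cH:9][cH:6]1.Fc1cc(F)cc([CH:4]=[O:3])c1>>CC[C@@:7]12O[C@@H:5]([CH:9]=[CH:6]1)[C@@H:4](c1cc(F)cc(F)c1)[O:3]2`. Two bonds form, C5-C4 and C7-O3. C4-O3, C5-C9 and C6-C7 each drop to a single bond, and C9-C6 rises to a double bond. The methoxy member starts from `CO[c:7]1o[cH:5][cH:9][cH:6]1` and the same aldehyde. The one change therefore stands on C7, an atom that gains a bond, with oxygen in place of carbon as the attached atom of the group.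

The forecaster reasoned that the furan would supply the high-lying occupied orbital and that the aldehyde would supply the low-lying empty one. The forecaster judged that an ethyl group on C7 would be a weak donor and would raise that occupied orbital slightly. A methoxy group should donate strongly through its oxygen lone pair. That donation should raise the occupied orbital substantially, and it should narrow the gap to the empty orbital of the carbonyl group. The methoxy group should also stabilize the cationic character that the forecaster pictured at C7. The forecaster concluded that the methoxy member would have the lower barrier by a clear gap.

Here the level is ωB97M-V/def2-TZVP//B3LYP-D3(BJ)/def2-SVP in the gas phase, energies are told in electronic energy and a barrier is measured from the separated molecules, save where something else is named. On the order of the two barriers in the calculation, the blind forecast that the methoxy member would have the lower barrier holds: the barrier in electronic energy above the separated molecules at ωB97M-V/def2-TZVP//B3LYP-D3(BJ)/def2-SVP in the gas phase for the ethyl member, 19.8 kcal/mol, is higher than that for the methoxy member, 13.1 kcal/mol. In the computed energies, the barrier in electronic energy above the separated molecules at ωB97M-V/def2-TZVP//B3LYP-D3(BJ)/def2-SVP in the gas phase of the ethyl member lies 6.7 kcal/mol above that of the methoxy member. The blind forecast of 5.0 kcal/mol for the gap by which the methoxy member would lie below the other, both barriers taken in electronic energy above the separated molecules at ωB97M-V/def2-TZVP//B3LYP-D3(BJ)/def2-SVP in the gas phase, came out 1.7 kcal/mol too small, which counts as a hit.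

Attention now turns to C7-O3, the new bond at the atom that bears the varied group. How long is it at each transition state? C7-O3 at the transition state of the methoxy member, 2.10 Å, is longer than that bond at the transition state of the ethyl member, 1.98 Å. At the unsubstituted end of the furan, C5-C4 at the transition state of the ethyl member, 1.87 Å, is longer than that bond at the transition state of the methoxy member, 1.82 Å. Bond orders are Wiberg bond orders in the IAO basis, at B3LYP-D3(BJ)/def2-SVP. How far have the two new bonds come? The mean share of their change in bond order that the two forming bonds have made at the transition state of the methoxy member, 50%, and that at the transition state of the ethyl member, 54%, are about the same. Each member then has its own division of that progress: at the transition state of the ethyl member, C5-C4 is further along than C7-O3, and at the transition state of the methoxy member, C7-O3 is less advanced than C5-C4. How evenly do the two bonds change? The synchronicity at the transition state of the methoxy member, 0.64, is smaller than that at the transition state of the ethyl member, 0.80. Along the path, the transition state is central in both members. Where does the step end? The reaction energy in electronic energy between the separate, relaxed molecules of the two sides at ωB97M-V/def2-TZVP//B3LYP-D3(BJ)/def2-SVP in the gas phase for the ethyl member, 0.0 kcal/mol, is higher than that for the methoxy member, -5.1 kcal/mol. Alongside these numbers, the barrier in electronic energy above the separated molecules at B3LYP-D3(BJ)/def2-SVP in the gas phase for the ethyl member, 19.7 kcal/mol, is higher than that for the methoxy member, 12.2 kcal/mol.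

Which distance at the transition state goes along with the barrier in this pair? In this pair the lower barrier in electronic energy above the separated molecules at ωB97M-V/def2-TZVP//B3LYP-D3(BJ)/def2-SVP in the gas phase goes with the longer C7-O3 distance at the transition state.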